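`CC(=O)c1co[c:7]([N:3]=[N+:4]=[N-:5])[n:2]1>>CC(=O)c1co[c:7]2[n:3][n:4][n:5][n:2]12`

`c1c[n:2][c:7]([N:3]=[N+:4]=[N-:5])o1>>c1c[n:2]2[n:5][n:4][n:3][c:7]2o1`

Taken from left to right as drawn, each of the two reactions is an azide-tetrazole ring closure.

One thing changes between the two structures: the acetyl member carries an acetyl group on a ring carbon, and the hydrogen member carries a hydrogen atom on that same ring position. The left-hand side of each reaction is a five-membered ring of three carbons, one oxygen and one nitrogen, with an azide chain on one ring carbon. In the labels, the ring nitrogen is N2, the carbon bearing the chain is C7, and the chain runs through N3, N4 and N5, with a formal positive charge on N4 and a formal negative charge on N5. The right-hand side of each reaction is a bicycle of two five-membered rings that share one bond. That shared bond is C7-N2, and the ring added to the drawing runs through C7, N3, N4, N5 and N2. For both members, N2-N5 forms, between the ring nitrogen and the end of the chain, and no bond is gone. C7-N3 gains double-bond character, and C7-N2 and N3-N4 each drop to a single bond. The formal charges on N4 and N5 are absent from the right-hand side. On both sides of each reaction, the varied group stands on the ring carbon bonded to N2, next to an atom whose bonds change.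

Only the medium changes; the reaction energies stay electronic and at B3LYP-D3(BJ)/def2-SVP; a difference of 1.0 kcal/mol or less is too close to call; above that, the lower reaction energy is the more negative or less positive one; reactants and products keep their gas-phase structures, and the solvent model is applied to these in a single-point calculation; either member's reaction energy is a difference between the reactant and the product, each at its lowest located minimum: right-hand side less left-hand side.

The acetyl member's reaction energy in the gas phase amounts to 16.4 kcal/mol, the hydrogen member's to 15.4 kcal/mol; neither is named as the lower, since 1.0 kcal/mol is too close to call.

In a conductor-like polarizable continuum model of acetonitrile, 11.8 kcal/mol is computed as the reaction energy of the acetyl member, 9.2 kcal/mol as that of the hydrogen member; the two differ by 2.6 kcal/mol, with the hydrogen member the lower.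

Subtracting the acetyl member's reaction energy from the hydrogen member's gives the energy of a formal exchange: the hydrogen member's reaction forwards, the acetyl member's backwards.

Putting the conductor-like model of acetonitrile in place of the gas phase shifts the acetyl member's reaction energy by -4.6 kcal/mol and the hydrogen member's by -6.2 kcal/mol: the difference goes from -1.0 kcal/mol to -2.6 kcal/mol, a change of 1.6 kcal/mol.

Within the class (217 counted pairs from 176 reactions), one reaction energy shifts by 5.8 kcal/mol and a pair's difference by 0.4 kcal/mol (median sizes); in eight pairs out of ten the difference changes by 0.7 kcal/mol at most; for the 57 pairs that can be ranked in the gas phase, the ranking in the conductor-like model of acetonitrile is the same in 43, reversed in none and too close to call in 14; this pair is one of the pairs counted for the class.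

Looking ahead to the next pair of this class, carry the difference in the gas phase over unchanged; eight times out of ten the difference in the conductor-like model of acetonitrile lies within 0.7 kcal/mol of that; of the 57 ranked pairs the ranking survives in 43; for a single reaction energy the median shift is 5.8 kcal/mol: at least twice a difference's 0.4 kcal/mol; agreement between the two settings is counted; the accuracy of the continuum model is a separate matter.

For this pair the rule is off by 1.6 kcal/mol, a miss outside the 0.7 kcal/mol that covers eight pairs in ten; in the gas phase no lower member can be named, while in the conductor-like model of acetonitrile the hydrogen member lies lower.

How often such an estimate holds was counted on some computed cases of the class; for further cases it may hold less often.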